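`CC/[CH:6]=[N+:8](/C)[CH2-:9].C[CH:3]=[CH2:7]`

The two bonds that have to be made, C6-C3 and C9-C7, can be read from the reaction as drawn: `CC/[CH:6]=[N+:8](/C)[CH2-:9].C[CH:3]=[CH2:7]>>CC[C@H:6]1[N:8](C)[CH2:9][CH2:7][C@H:3]1C`.

As drawn, from left to right, this step is a 1,3-dipolar cycloaddition of an azomethine ylide to an alkene.

The left side holds two molecules. The azomethine ylide `[CH2-:9]/[N+:8](C)=[CH:6]\CC` has a double bond between C6 and N8, with a formal positive charge on N8 and a formal negative charge on the methylene carbon C9. Its partner, propene `[CH2:7]=[CH:3]C`, has its double bond between C3 and C7. The right side holds one neutral molecule, the pyrrolidine `CC[C@@H:6]1[C@H:3](C)[CH2:7][CH2:9][N:8]1C`, whose five-membered ring runs through C6, N8, C9, C7 and C3. No pair of atoms loses its connection: C6-N8 drops to a single bond, and C3-C7 drops to a single bond. In the product, C6 carries an ethyl group and one hydrogen, N8 a methyl group, and C3 a methyl group and one hydrogen, while C9 and C7 are methylene carbons. C6 and C3 are stereocentres.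

Each reaction energy is taken between the separate, relaxed molecules of the two sides; the comparison is of electronic energies in the gas phase; both levels are run on one set of geometries, from B3LYP-D3(BJ)/def2-SVP. The reaction energy of this step is -66.7 kcal/mol at M06-2X/def2-TZVP, -70.4 kcal/mol at ωB97M-V/def2-TZVP: the reaction energy shifts by -3.7 kcal/mol. Over 449 counted steps of this class, the median shift is -4.5 kcal/mol and eight of ten fall between -5.3 kcal/mol and -3.6 kcal/mol; this step is among those counted and lies inside that span. Given a further step of the class, take 4.5 kcal/mol off the value at M06-2X/def2-TZVP, and the result estimates its reaction energy at ωB97M-V/def2-TZVP, usually to within 0.9 kcal/mol (how far the span above reaches from its median); that margin is on the change of level alone. Applied to this step, the rule turns -66.7 kcal/mol into -71.2 kcal/mol (less 4.5 kcal/mol), against -70.4 kcal/mol at ωB97M-V/def2-TZVP, 0.8 kcal/mol away, inside the margin.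

How often such an estimate holds was counted on some computed cases of the class; for further cases it may hold less often.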